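Here is the step in front of you: `C[C:2]#[N+:5][CH-:4][C:7](Cl)=[CH2:3]>>C[C:2]1=[N:5][CH:4]=[C:7](Cl)[CH2:3]1`. What sits on the reacting atoms? C2 carries a methyl group and C3 is a methylene end, while C7, next to C3, bears the chlorine and C4 a single hydrogen. As drawn, from left to right, this step is a 1,5-electrocyclisation of a C-vinyl nitrile ylide.

What is the molecule on the left? You are looking at an open chain with two formal charges, plus on N5 and minus on C4, and it holds a triple bond C2-N5 and a double bond C7-C3. And on the right? You have a neutral five-membered ring with one nitrogen in it, and neither formal charge remains. Which bond is new? C2-C3 forms, and it closes the ring. Which bonds are gone? None breaks as drawn. What happens to the multiple bonds, then? C2-N5 drops to a double bond. C7-C3 drops to a single bond. C4-C7 rises to a double bond.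

In this class one molecule becomes another; both reaction energies are taken between the reactant and the product, each at its lowest located minimum, the reactant side's energy being taken off the product side's; the geometries, the harmonic frequencies and the energies all come from one level, B3LYP-D3(BJ)/def2-SVP in the gas phase; 298.15 K, every species an ideal gas at 1 atm. The electronic reaction energy of this step, -39.7 kcal/mol, becomes -36.1 kcal/mol in free energy: the correction amounts to +3.6 kcal/mol. Of this correction +1.3 kcal/mol is zero-point energy and thermal enthalpy and +2.3 kcal/mol the entropy term. Class aside, over 14,077 computed steps in which one molecule becomes another, none larger than 26 non-hydrogen atoms, the corrections centre on a median of 0.0 kcal/mol, with four in five between -1.7 kcal/mol and +2.8 kcal/mol; for any such step of a class not counted here the electronic reaction energy stands as the estimate; margin 2.8 kcal/mol. For the 99 steps counted in this class alone the correction has a median of +3.4 kcal/mol and spans +2.6 kcal/mol to +4.0 kcal/mol in four cases of five; the step told here stands inside that range. For a further step of the class: add 3.4 kcal/mol to its electronic reaction energy to obtain the one in free energy; margin 0.8 kcal/mol, as far as that range reaches from the median; such a margin covers the correction alone and says nothing of how accurate either reaction energy is. This step by the coarser rule: -39.7 kcal/mol unchanged, against -36.1 kcal/mol from the calculation, a gap of 3.6 kcal/mol, outside that rule's margin of 2.8 kcal/mol. By the class's rule the estimate is -39.7 kcal/mol plus 3.4 kcal/mol, or -36.3 kcal/mol: a gap of 0.2 kcal/mol to the computed -36.1 kcal/mol, inside that rule's margin of 0.8 kcal/mol; of the two the class's rule lands nearer. On the same geometries the more reliable ωB97M-V/def2-TZVP gives this step an electronic reaction energy of -49.3 kcal/mol.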